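A: Start with the reactant as drawn, `C[N:7]1[CH:9]=[CH:4][CH:3](O)[NH:6]1`. It is a five-membered ring. N7 carries a methyl group, N6 carries a hydrogen, C3 carries a hydroxyl group, and C9 and C4 are joined by a double bond.

B: And the products are `C/[N:7]=[NH+:6]/[CH-:3]O` and `[CH:9]#[CH:4]`. Which ring bonds have to go?

A: C3-C4 breaks and N7-C9 breaks. The two-carbon unit leaves as the alkyne, and the chain C3, N6, N7 stays behind with a formal negative charge on C3 and a formal positive charge on N6.

B: What would one say from the drawings alone?

A: A forecaster who saw only the structures reasoned that the ring would open through a single transition state with no intermediate. The forecaster argued that two strong single bonds are traded for weaker bonding in a charge-separated fragment, so the products should lie high. It reasoned that the transition state would therefore come late, with both breaking bonds long.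

B: And the height of the climb?

A: The forecaster reasoned that the fragmentation should pay for the unfavourable reaction energy plus whatever the reverse ring closure would cost.

B: Did it commit to a sequence?

A: Yes. The forecaster thought that C3 would be the better-bonding end of the three-atom fragment in the closure direction, so C3-C4 should let go last here. It expected N7-C9 to lengthen first, and mistakenly pictured the lone pair on N7 feeding the new bonding toward N6; as drawn, it is N6 that gives its lone pair to the N6-N7 bond.

B: Then the conventions, so that the path can be followed.

A: For the energies, the level is B3LYP-D3(BJ)/def2-SVP in the gas phase and the energies are given in electronic energy, unless something else is named; a barrier is counted from the minimum at the reactant end of the path. For the bonding, the bond orders are of Wiberg's kind, in the IAO basis and the charges are IAO charges.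

B: Where do the two ring bonds stand at the reactant end of the stretch?

A: In the calculation, at 2% of the stretch of the path in which the bonds change the electronic energy at B3LYP-D3(BJ)/def2-SVP in the gas phase is 12.4 kcal/mol above the minimum at the reactant end of the path, with C3-C4 at 1.65 Å (bond order 0.93), N7-C9 at 1.45 Å (1.08).

B: Now look at the same two distances at the product end, where the alkyne is leaving.

A: There, at 99% of that stretch the energy is 73.4 kcal/mol, with C3-C4 at 2.79 Å (bond order 0.06), N7-C9 at 2.62 Å (0.08).

B: Where between these does the saddle point sit?

A: Along that stretch, the transition state lies at 71% of the stretch of the path in which the bonds change. On its position, the blind forecast that the transition state would be late holds: judged by how far the bond changes have come, the transition state is late.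

B: How high is it?

A: The path's top corresponds to a barrier of 75.9 kcal/mol in electronic energy above the minimum at the reactant end of the path at B3LYP-D3(BJ)/def2-SVP in the gas phase. Single-point energies on the same geometries yield a barrier of 82.3 kcal/mol in electronic energy above the minimum at the reactant end of the path at ωB97M-V/def2-TZVP//B3LYP-D3(BJ)/def2-SVP in the gas phase.

B: And against the estimate?

A: The blind forecast of 50.0 kcal/mol for the barrier in electronic energy above the minimum at the reactant end of the path at B3LYP-D3(BJ)/def2-SVP in the gas phase came out 25.9 kcal/mol too low.

B: Is there any stop on the way?

A: Regarding the shape of the path, the blind forecast that the path would run in one stage holds: the path has a single stage.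

B: How do the two breaking bonds compare at the saddle point?

A: The bond orders say that at the transition state, N7-C9 and C3-C4 are about equally far along. As to the sequence, the blind forecast that N7-C9 would change before C3-C4 along the path stays open: the calculation does not settle it.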